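Begin with what the forecaster could see, and what it could not. The forecaster could see the structures, the bonds that change, the level and the medium, but it could see no number from the calculation. You get the same view of the reaction: `C1CC1[N+:1](=[CH2:7])[O-:4].FC(F)(F)OC[C:6]#[CH:3]>>FC(F)(F)OC[C:6]1=[CH:3][O:4][N:1](C2CC2)[CH2:7]1`.

The step drawn here, read from left to right, is a 1,3-dipolar cycloaddition of a nitrone to an alkyne. Partner A is `[CH2:7]=[N+:1]([O-:4])C1CC1`, which bears N1, O4 and C7, and partner B is `[CH:3]#[C:6]COC(F)(F)F`, which bears C3 and C6.

Now read the drawing with me. In partner A, C7 is a methylene end joined to N1 by a double bond. N1 also bears O4 and the cyclopropyl group, with a formal positive charge on N1 and a formal negative charge on O4. In partner B, C3 is the terminal alkyne carbon and C6 the internal one, joined by a triple bond. C6 also bears a methylene group that leads through an oxygen atom to the trifluoromethyl group. Which bonds must form? C7-C6 forms and O4-C3 forms, so a ring of five atoms closes: N1, O4, C3, C6 and C7. C7-N1 drops to a single bond, and C6-C3 is drawn double in the product.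

What would you reason from there? The forecaster reasoned that the climb would be harder than for an alkene, because the linear alkyne would have to bend and its stronger triple bond would have to give. It thought the substituent on the alkyne would help a little as a mild withdrawing group, and it judged that the cyclopropyl group would hardly matter. From that the forecaster inferred a single figure for the barrier. The forecaster reasoned that the carbon-carbon bond would carry the frontier interaction. It expected the carbon-oxygen bond to stay the longer of the two at the transition state. The forecaster pictured both bonds still long and the alkyne only partly bent. It concluded that the transition state would be central.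

Now open the calculation, and take the lengths to begin with. The optimised structure has C7-C6 at 2.22 Å at the transition state. On the carbon-carbon bond, the forecast of 2.20 Å for C7-C6 was 0.02 Å too short, which counts as a hit. And the oxygen end? The same structure has O4-C3 at 2.06 Å. The forecast of 2.35 Å for O4-C3 was 0.29 Å too long. For scale, the product has C7-C6 at 1.51 Å at the product end of the path and O4-C3 at 1.36 Å.

What moves at the saddle point? You find a single imaginary frequency of 384i cm-1. C7-C6 makes up 61% of the stretching of the two forming bonds in the imaginary mode, and O4-C3 makes up 39% of the stretching of the two forming bonds in the imaginary mode. The path runs in one stage.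

How far have the bonds come? You need a yardstick for that: by bond order is meant the Wiberg bond order in the IAO basis, by charge the IAO charge, at B3LYP-D3(BJ)/def2-SVP. The new contacts show a C7-C6 bond order of 0.32 at the transition state and an O4-C3 bond order of 0.34. The bonds already in place stand at a C7-N1 bond order of 1.40, a C6-C3 bond order of 2.47 and an N1-O4 bond order of 1.23. C7-C6 has made 33% of its change in bond order, and O4-C3 has made 31% of its change in bond order. The two forming bonds have made 32% of their change in bond order on average. For the balance between the pair, you read a synchronicity of 0.97 at the transition state. Where on the path does the saddle point stand? The blind forecast that the transition state would be central does not hold: the saddle point is early.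

Energies come next, and you need their terms: what follows is free energy (harmonic, 1 M) at B3LYP-D3(BJ)/def2-TZVP on geometries from B3LYP-D3(BJ)/def2-SVP in the gas phase, with each barrier counted from the complex of the two partners, wherever nothing else is named. What does it cost to bring the partners into their transition-state shapes? The electronic distortion energy of partner A at B3LYP-D3(BJ)/def2-SVP in the gas phase, 11.3 kcal/mol, and that of partner B, 10.4 kcal/mol, are about the same. Next comes an electronic interaction energy of -14.2 kcal/mol between the two distorted partners at the transition state at B3LYP-D3(BJ)/def2-SVP in the gas phase. And the overall energy of the step? The calculation gives a -30.0 kcal/mol reaction energy at B3LYP-D3(BJ)/def2-TZVP//B3LYP-D3(BJ)/def2-SVP in the gas phase, in free energy (harmonic, 1 M), between the minima at the two ends of the path. How high is the barrier? One set of structures, the saddle point and the minima on both sides as optimised at B3LYP-D3(BJ)/def2-SVP, gives a barrier in free energy (harmonic, 1 M) above the complex of the two partners in the gas phase of 17.2 kcal/mol at B3LYP-D3(BJ)/def2-SVP, 16.7 kcal/mol at B3LYP-D3(BJ)/6-31G(d), 19.5 kcal/mol at ωB97M-V/def2-TZVP, 20.0 kcal/mol at ωB97X-D/6-311+G(d,p) and 18.5 kcal/mol at B3LYP-D3(BJ)/def2-TZVP. The blind forecast of 20.0 kcal/mol for the barrier in free energy (harmonic, 1 M) above the complex of the two partners at B3LYP-D3(BJ)/def2-TZVP//B3LYP-D3(BJ)/def2-SVP in the gas phase was 1.5 kcal/mol too high, which counts as a hit.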